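Question: for the reaction `C[CH2:3]C.[H]/N=C(\N)[C:9]1(O)[O:1][CH2:2]1>>[H]/N=C(\N)[C:9](O)=[O:1].C[CH:3](C)[CH3:2]`, what would one forecast from the structures alone for the barrier, for the lengths of C3-C2 and C3-H3 at the saddle point and for the position of the transition state, and what does the calculation give for each?

The forecaster thought at once of a methylene unit handed from one molecule to the other. It reasoned that C2 would leave the three-membered ring and insert into the C3-H3 bond of propane. The drawn structures show the bonds involved. In `[H]/N=C(\N)[C:9]1(O)[O:1][CH2:2]1` the atoms C9, O1 and C2 make up a three-membered ring, and C9 also bears a hydroxyl group and the amidine carbon. In `C[CH2:3]C` C3 is the middle carbon and carries H3. On the product side stand `[H]/N=C(\N)[C:9](=[O:1])O` and `C[CH:3](C)[CH3:2]`. C2-O1 breaks, C2-C9 breaks and C3-H3 breaks. C2-H3 forms and C3-C2 forms. C9-O1 rises to a double bond.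

For the barrier, the forecaster argued that two ring bonds would have to loosen while an unactivated alkane bond is attacked. It reasoned that nothing but the departing acid would stabilise the character developing at C2. The forecaster thought that donation from the groups on C9 would help the ring cleavage only somewhat. A very high barrier was therefore expected.

For the geometry, the forecaster pictured a three-centre arrangement in which H3 would bridge C3 and C2. C3-H3 should then be noticeably stretched. The C3-C2 contact was expected to be still long, since the forecaster thought that the carbon-carbon bond would close after the hydrogen had begun to move.

For the position, the forecaster reasoned that the heat it expected to be released would argue for an early transition state. It thought that the high barrier and the breaking of the ring would argue for an advanced one. The forecaster concluded that the transition state would be central.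

The energies are electronic energies at B3LYP-D3/TZVP in the gas phase, each side as the set optimised it, each molecule on its own: the energies and the saddle point come from the RGD1 data set, which assigned the saddle point to this reaction with a trained classifier and reports no path followed from it at a DFT level. Ours are the bond orders (Wiberg, IAO basis) and the IAO charges, at B3LYP-D3(BJ)/def2-SVP on the set's geometries.

The geometry comes first. The optimised saddle point has a C3-C2 distance of 1.91 Å at the transition state. For this contact, the forecast of 2.20 Å for C3-C2 is 0.29 Å longer than the calculated value. The bond to hydrogen in propane appears with a C3-H3 distance of 1.38 Å. The forecast of 1.30 Å for C3-H3 is 0.08 Å shorter than the calculated value and counts as a hit. Around C2 the same structure shows a C2-H3 distance of 1.17 Å, a C2-C9 distance of 1.78 Å and a C2-O1 distance of 2.45 Å.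

The bond orders say how much of each bond is present there. On the two forming bonds, the bond order of C2-H3 at the transition state, 0.56, and that of C3-C2, 0.54, are about the same. Of the two ring bonds at C2, the bond order of C2-C9 at the transition state, 0.63, is larger than that of C2-O1, 0.12. The carbon-oxygen bond that stays in the acid has a bond order of 1.44 for C9-O1 at the transition state.

How far has each bond come? In the ring, C2-O1 has made 87% of its change in bond order, whereas C2-C9 has made 34% of its change in bond order. In propane, C3-H3 has made 71% of its change in bond order. Among the new bonds, C2-H3 has made 59% of its change in bond order, and C3-C2 has made 53% of its change in bond order. Over the whole set, the several forming and breaking bonds have made 61% of their change in bond order on average. On where the saddle point stands between the two sides, the blind forecast that the transition state would be central does not hold: the transition state is late.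

Now the energies. The products come out with a reaction energy that comes to -38.7 kcal/mol. The back reaction faces a 97.3 kcal/mol reverse barrier above the separate products. In the forward direction the calculation finds a barrier above the separate reactants that comes to 58.6 kcal/mol. Against that number, the blind forecast of 88.0 kcal/mol for the barrier lies 29.4 kcal/mol over the calculated value.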